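Start with what sits on the reacting atoms, here in the reaction as drawn: `[CH:1]#[N+:4][NH-:8].COC(=O)[C:7]#[C:3]C(F)(F)F>>COC(=O)[c:7]1[nH:8][n:4][cH:1][c:3]1C(F)(F)F`. As drawn, from left to right, this step is a 1,3-dipolar cycloaddition of a nitrile imine to an alkyne. What does the first molecule, `[CH:1]#[N+:4][NH-:8]`, offer you? Three atoms in a row. C1 carries a hydrogen and is joined by a triple bond to N4, which bears the formal positive charge. N4 is singly bonded to N8, which bears the formal negative charge and a hydrogen of its own. And the second molecule, `COC(=O)[C:7]#[C:3]C(F)(F)F`? Its reacting atoms are the two carbons of the triple bond C3-C7. C7 bears the methyl ester group, attached through its carbonyl carbon, and C3 bears the trifluoromethyl group. Neither of these two carbons has a hydrogen. Which bonds must form? Two: C1 bonds to C3, and N8 bonds to C7. The hydrogen-bearing carbon of the nitrile imine thus joins the carbon with the trifluoromethyl group, and the hydrogen-bearing nitrogen joins the carbon with the ester group. What becomes of the two triple bonds? C1-N4 and C3-C7 are triple as drawn on the left and are ring bonds on the right, each still joining its two atoms. Nothing breaks, and no atom leaves. New on the right is a five-membered ring of three carbons and two nitrogens, `COC(=O)[c:7]1[nH:8][n:4][cH:1][c:3]1C(F)(F)F`, closed by C1-C3 and N8-C7. C1 and N8 each keep their hydrogen, C3 and C7 keep their groups, N4 carries no substituent, and the formal charges are gone. Barriers from the complex of the two partners, in electronic energy, in the gas phase, on geometries optimised at B3LYP-D3(BJ)/def2-SVP. From the separated molecules this step's barrier at M06-2X/def2-TZVP reads 0.6 kcal/mol; they first bind to a complex 5.9 kcal/mol below them, and from that complex the barriers here are counted. This step's barrier is 6.5 kcal/mol at M06-2X/def2-TZVP and 5.8 kcal/mol at ωB97M-V/def2-TZVP: it moves by -0.7 kcal/mol. That move has a median of -1.2 kcal/mol in its class (153 steps computed alike) and runs from -1.6 kcal/mol to -0.6 kcal/mol in eight of ten: this step lies inside that span. In eight of ten or more of these steps the class's median, added to the barrier at M06-2X/def2-TZVP, gave the barrier at ωB97M-V/def2-TZVP to within 0.6 kcal/mol: on a next step of the class computed alike allow for that much. For this step too the sum came within the allowance: 5.3 kcal/mol, 0.5 kcal/mol from its barrier at ωB97M-V/def2-TZVP; with nothing added the two barriers lie 0.7 kcal/mol apart; this step is itself among the 153 steps counted.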